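`O=[N+]([O-])c1ccc([C:9]2=[CH:8][C@@H:6]3[C:7](C(F)(F)F)=[CH:1][C@H:10]2[C:5](=O)[O:11]3)cc1>>O=[C:5]=[O:11].O=[N+]([O-])c1ccc(-[c:9]2[cH:10][cH:1][c:7](C(F)(F)F)[cH:6][cH:8]2)cc1`

`O=[C:5]1[C@H:10]2[CH:1]=[C:7](C(F)(F)F)[C@@H:6]([O:11]1)[CH:8]=[C:9]2C(F)F>>O=[C:5]=[O:11].FC(F)[c:9]1[cH:10][cH:1][c:7](C(F)(F)F)[cH:6][cH:8]1`

The two reactions drawn here belong to one class: read from left to right, each is a retro-Diels-Alder loss of carbon dioxide from the bicyclic adduct of a 2-pyrone and an alkyne.

In the 4-nitrophenyl member and the difluoromethyl member alike, the reactant is built on a six-membered carbon ring of C1, C7, C6, C8, C9 and C10, in which C1-C7 and C9-C8 are drawn double. C6 and C10 are the bridgehead atoms, each bearing one hydrogen, and an ester bridge of two atoms spans them: C10 is bonded to the carbonyl carbon C5, C5 to the ring oxygen O11, and O11 to C6. A trifluoromethyl group stands on C7, next to C6, in both reactants. The change as drawn is common to both: C10-C5 and C6-O11 break, and no new bond forms between atoms that were apart. O11-C5 rises to a double bond. The one group that differs stands on C9: a 4-nitrophenyl ring in the 4-nitrophenyl member, a difluoromethyl group in the difluoromethyl member. C9 belongs to neither breaking bond; it is bonded to C8 and to C10, and C10 is one end of the breaking bond C10-C5, which places the group next to a reacting atom. The products are carbon dioxide, from C5 and O11, and a benzene ring of the six carbons, `O=[N+]([O-])c1ccc(-[c:9]2[cH:10][cH:1][c:7](C(F)(F)F)[cH:6][cH:8]2)cc1` in the 4-nitrophenyl member and `FC(F)[c:9]1[cH:10][cH:1][c:7](C(F)(F)F)[cH:6][cH:8]1` in the difluoromethyl member; the ring bears the trifluoromethyl group on C7 and the varied group on C9, opposite each other.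

One set of geometries, from B3LYP-D3(BJ)/def2-SVP, serves both levels; at 1.0 kcal/mol or less a gap counts as too close to call; the barriers are given in electronic energy, in the gas phase; for either member a barrier is the height above the reactant at its lowest located minimum. At B3LYP-D3(BJ)/def2-SVP the calculation gives 14.4 kcal/mol for the 4-nitrophenyl member and 15.6 kcal/mol for the difluoromethyl member; the 4-nitrophenyl member's is the lower by 1.2 kcal/mol. For the 4-nitrophenyl member the barrier at ωB97M-V/def2-TZVP is 19.1 kcal/mol, for the difluoromethyl member it is 20.5 kcal/mol; between the two lies a gap of 1.4 kcal/mol, the 4-nitrophenyl member being the lower. Going from B3LYP-D3(BJ)/def2-SVP to ωB97M-V/def2-TZVP, the barrier of the 4-nitrophenyl member moves by +4.7 kcal/mol, that of the difluoromethyl member by +4.9 kcal/mol; the difluoromethyl member's barrier less the 4-nitrophenyl member's makes a gap of +1.2 kcal/mol before the change and of +1.4 kcal/mol after, a move of 0.2 kcal/mol. Among 329 counted pairs that 247 reactions of the class form, the same change of level moves a barrier by 4.9 kcal/mol in the median and a pair's gap by 0.2 kcal/mol, sizes without sign; eight of ten gaps move by 0.4 kcal/mol or less; where the gap is called at B3LYP-D3(BJ)/def2-SVP, in 129 pairs, the order holds at ωB97M-V/def2-TZVP in 118, turns in none and is too close to call in 11; this pair is among those counted. When a further pair of the class is taken up, the gap at B3LYP-D3(BJ)/def2-SVP carries over to ωB97M-V/def2-TZVP as it is, within 0.4 kcal/mol in eight cases of ten; a barrier by itself moves by 4.9 kcal/mol in the median, at least twice as far as a gap (0.2 kcal/mol); how true either level is lies outside these numbers. This pair's gap moves by 0.2 kcal/mol, within the allowance of 0.4 kcal/mol; the order of the two holds, with the 4-nitrophenyl member the lower at B3LYP-D3(BJ)/def2-SVP as at ωB97M-V/def2-TZVP.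

How often such an estimate holds was counted on some computed cases of the class; for further cases it may hold less often.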